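`C[C:4]1=[CH:3][C@H:1](c2ccccc2)[S:8](=O)(=O)[CH2:5]1`

I start with what is drawn. C1 carries a phenyl group and one hydrogen. Next to it stands C3, which has one hydrogen and a double bond to C4. C4 carries a methyl group. C5 is a methylene with no further group on it. S8 carries two oxygens and sits between C1 and C5. The ring as drawn has five members, and one of them is sulfur. One stereocentre stands in it, at C1.

Now I write the step down: `C[C:4]1=[CH:3][C@H:1](c2ccccc2)[S:8](=O)(=O)[CH2:5]1>>C[C:4](/[CH:3]=[CH:1]/c1ccccc1)=[CH2:5].O=[S:8]=O`.

As drawn, from left to right, this step is a cheletropic loss of sulfur dioxide from a 3-sulfolene to a diene.

I read the changes off the two sides. C1-S8 breaks. C5-S8 breaks. C1-C3 rises to a double bond. C4-C5 rises to a double bond. C3-C4 drops to a single bond. The sulfur leaves with both its oxygens. The phenyl group stays on C1, and the methyl group stays on C4. So two bonds break and three bonds change order.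

What do these structures lead one to expect? The forecaster reasoned that both carbon-sulfur bonds would give way through a single transition state. It expected no intermediate on the way. The forecaster pictured the sulfur leaving in a pericyclic fashion, so it expected a path in one stage. The forecaster argued that the two bonds need not go in step. It reasoned that C1-S8 should change before C5-S8. The forecaster argued that the phenyl group on C1 would spread the character building up there. It expected no such help at the methylene C5. The forecaster expected a central transition state, with both carbon-sulfur bonds stretched. The forecaster thought that a parent sulfolene would have a barrier above this one. It reasoned that the benzylic bond and the extended conjugation of the diene should lower the barrier somewhat.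

Now I go to the calculation. The level is B3LYP-D3(BJ)/def2-SVP in the gas phase and the energies are given in electronic energy, unless something else is named; a barrier is counted from the minimum at the reactant end of the path. The bond orders are of Wiberg's kind, in the IAO basis. I follow the path from the reactant end. What I watch throughout is the pair of carbon-sulfur bonds, with length and bond order for each. I begin near the reactant end.

At 1% of the stretch of the path in which the bonds change the electronic energy at B3LYP-D3(BJ)/def2-SVP in the gas phase is 5.2 kcal/mol above the minimum at the reactant end of the path, with C1-S8 at 1.94 Å (bond order 0.64), C5-S8 at 1.85 Å (0.72).

Next question: where does the energy peak? The transition state comes at 57% of the stretch of the path in which the bonds change. On its position, the blind forecast that the transition state would be central holds: judged by how far the bond changes have come, the transition state is central. I stop at that saddle point and read the same two bonds. At 57% of the stretch of the path in which the bonds change the electronic energy at B3LYP-D3(BJ)/def2-SVP in the gas phase is 16.1 kcal/mol above the minimum at the reactant end of the path, with C1-S8 at 2.49 Å (bond order 0.25), C5-S8 at 2.09 Å (0.49).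

How high is this saddle point? The calculation gives a barrier in electronic energy above the minimum at the reactant end of the path at B3LYP-D3(BJ)/def2-SVP in the gas phase that comes to 16.1 kcal/mol. Right beside it stands a barrier in electronic energy above the minimum at the reactant end of the path at ωB97M-V/def2-TZVP//B3LYP-D3(BJ)/def2-SVP in the gas phase that comes to 29.9 kcal/mol. For the height, the blind forecast of 29.0 kcal/mol for the barrier in electronic energy above the minimum at the reactant end of the path at B3LYP-D3(BJ)/def2-SVP in the gas phase lies 12.9 kcal/mol over the calculated value.

Do the two carbon-sulfur bonds change together or one after the other? I read the saddle point again, and then each bond's own progress. At the transition state, C5-S8 is less advanced than C1-S8. C1-S8 reaches half of its change at 46% of the stretch of the path in which the bonds change. C5-S8 reaches half of its change at 64% of that stretch. Turning to the sequence: the blind forecast that C1-S8 would change before C5-S8 along the path has the numbers leaning its way: they put C1-S8 ahead, though not by enough on every measure for a firm call.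

And the shape of the path? The forecast that the path would run in one stage holds: along the path the bonds change in one stage.

One stop remains. I go to the close of the stretch and read the two bonds once more. At 100% of the stretch of the path in which the bonds change the electronic energy at B3LYP-D3(BJ)/def2-SVP in the gas phase is 6.5 kcal/mol above the minimum at the reactant end of the path, with C1-S8 at 2.87 Å (bond order 0.04), C5-S8 at 2.73 Å (0.09). The point at 100% of that stretch is not the path's end: its energy stands 6.9 kcal/mol above the minimum at the product end of the path. The step has a reaction energy of -0.4 kcal/mol in electronic energy between the minima at the two ends of the path at B3LYP-D3(BJ)/def2-SVP in the gas phase. On the same geometries the more reliable ωB97M-V/def2-TZVP gives this step a reaction energy of +12.9 kcal/mol. In electronic energy the step is therefore uphill, not downhill.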